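As drawn, the reactant `Fc1cc(F)cc([C@@H:9]([CH:5]=[CH2:3])[O:8][C:6]#[N:2])c1` carries three groups on the stereocentre C9: a difluorophenyl ring, a vinyl group made of C5 and C3, and a cyanate group attached through O8. The cyanate continues from O8 to C6 and ends at N2. In the product `Fc1cc(F)cc(/[CH:9]=[CH:5]/[CH2:3][N:2]=[C:6]=[O:8])c1` the nitrogen sits on the former vinyl terminus. Reading the two structures against each other, N2-C3 forms and O8-C9 breaks. C9-C5 rises to a double bond, now next to the aryl ring, C5-C3 drops to a single bond, O8-C6 rises to a double bond, and C6-N2 drops from a triple to a double bond. The reacting atoms O8, C6, N2, C3, C5 and C9 form a ring of six atoms at the transition state.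

From the structures alone, the forecaster expected a single hump without an intermediate. The forecaster reasoned that the breaking bond stands on a benzylic and allylic carbon, so that the aryl ring should spread any positive charge that develops there. It reasoned further that the emerging double bond would already be conjugated with the ring on the way over. The nitrogen lone pair was thought to be well placed to reach the terminal carbon. The fluorines, in the forecaster's view, should work slightly against charge build-up at the benzylic carbon. For the reaction energy the forecaster argued that the isocyanate should be intrinsically the better arrangement of these atoms, and that the conjugated trans alkene would add to the advantage over a terminal vinyl group.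

To quote energies a convention is needed: the level is ωB97M-V/def2-TZVP//B3LYP-D3(BJ)/def2-SVP in the gas phase and the energies are given in electronic energy, unless something else is named; a barrier is counted from the reactant at its lowest located minimum. For this saddle point the calculation gives a barrier of 15.6 kcal/mol in electronic energy above the reactant at its lowest located minimum at ωB97M-V/def2-TZVP//B3LYP-D3(BJ)/def2-SVP in the gas phase. On the height of the hump, the blind forecast of 20.0 kcal/mol for the barrier in electronic energy above the reactant at its lowest located minimum at ωB97M-V/def2-TZVP//B3LYP-D3(BJ)/def2-SVP in the gas phase came out 4.4 kcal/mol too high. The products lie at a reaction energy of -29.3 kcal/mol in electronic energy between the separate, relaxed molecules of the two sides at ωB97M-V/def2-TZVP//B3LYP-D3(BJ)/def2-SVP in the gas phase. The blind forecast of -25.0 kcal/mol for the reaction energy in electronic energy between the separate, relaxed molecules of the two sides at ωB97M-V/def2-TZVP//B3LYP-D3(BJ)/def2-SVP in the gas phase came out 4.3 kcal/mol too high.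

The starting point of the count is the next thing to vary. Counting from the other available zero yields a barrier of 15.6 kcal/mol in electronic energy above the minimum at the reactant end of the path at ωB97M-V/def2-TZVP//B3LYP-D3(BJ)/def2-SVP in the gas phase.

The level of theory remains: keeping the structures of the saddle point and of the minima on both sides as B3LYP-D3(BJ)/def2-SVP gave them, the barrier in electronic energy above the reactant at its lowest located minimum in the gas phase is 10.1 kcal/mol at B3LYP-D3(BJ)/def2-SVP, 18.9 kcal/mol at M06-2X/6-31G(d), 17.4 kcal/mol at M06-2X/def2-TZVP, 17.3 kcal/mol at ωB97X-D/def2-SVP and 15.6 kcal/mol at ωB97M-V/def2-TZVP. Taken against the geometry's own level, set against B3LYP-D3(BJ)/def2-SVP, M06-2X/6-31G(d)//B3LYP-D3(BJ)/def2-SVP raises the barrier, counted from the reactant at its lowest located minimum, by 8.8 kcal/mol, both in electronic energy in the gas phase. With the other basis set for that functional, set against B3LYP-D3(BJ)/def2-SVP, M06-2X/def2-TZVP//B3LYP-D3(BJ)/def2-SVP raises the barrier, counted from the reactant at its lowest located minimum, by 7.4 kcal/mol, both in electronic energy in the gas phase. Finally, set against B3LYP-D3(BJ)/def2-SVP, ωB97X-D/def2-SVP//B3LYP-D3(BJ)/def2-SVP raises the barrier, counted from the reactant at its lowest located minimum, by 7.3 kcal/mol, both in electronic energy in the gas phase.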